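Two substituents stand beside the reacting atoms in `O=S(=O)(c1ccccc1)[CH:3]=[N+:2]=[N-:9].CS[C:5]#[CH:8]>>CS[C:5]1=[CH:8][C@@H:3](S(=O)(=O)c2ccccc2)[N:2]=[N:9]1`: a phenylsulfonyl group, joined through its sulfur to C3, and a methylthio group, joined through its sulfur to C5. In `[N-:9]=[N+:2]=[CH:3]S(=O)(=O)c1ccccc1` the carbon C3 carries the sulfonyl group, one hydrogen and a double bond to N2, and N2 is bonded in turn to the terminal nitrogen N9. As drawn, N2 bears a formal positive charge and N9 a formal negative one. The three atoms C3, N2 and N9 make up an open chain, the diazo unit. In `[CH:8]#[C:5]SC` a triple bond joins C5, which carries the methylthio group, to C8, which carries a hydrogen. The drawn product `CS[C:5]1=[CH:8][C@@H:3](S(=O)(=O)c2ccccc2)[N:2]=[N:9]1` tells which end of the chain meets which end of the triple bond: C3 is bonded to C8, and N9 is bonded to C5. The carbon with the sulfonyl group thus meets the carbon with the hydrogen, and the terminal nitrogen meets the carbon with the methylthio group. C3-C8 and N9-C5 are the two new bonds, and both form in the same step. The ring of the product has five members, namely C5, C8, C3, N2 and N9, and the formal charges of the diazo unit are gone from it. C3 now has four single bonds, to sulfur, hydrogen, N2 and C8, and it is a stereocentre as drawn. Both substituents stay on their carbons, and no bond to sulfur changes. At the saddle point the reacting atoms form a ring of five atoms. The question now is how high that saddle point stands.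

Each number in a solvent rests on single points at the gas-phase geometries, in electronic energy at B3LYP-D3(BJ)/def2-SVP, and is set against the gas phase; the barrier is counted from the complex of the two partners; up to 0.5 kcal/mol counts as about the same. For this step the calculation finds a barrier of 15.2 kcal/mol in the gas phase. The conductor-like model raises the barrier by 0.1 kcal/mol in acetonitrile and raises it by 0.1 kcal/mol in toluene: both count as about the same as in the gas phase. SMD lowers the barrier by 1.2 kcal/mol in acetonitrile and lowers it by 1.1 kcal/mol in toluene. Between the conductor-like model and SMD the barrier differs most for acetonitrile: by 1.3 kcal/mol, SMD's being the lower. The charges are IAO charges. The labelled atoms are, as drawn, the carbons C3, C5 and C8 and the nitrogens N2 and N9: C3-C8 and N9-C5 form, C3-N2 drops to a single bond, C8-C5 drops to a double bond, and N9-N2 is drawn double on both sides of the reaction. Signs aside, the labelled atoms bear 0.19 e less charge at the transition state than at the reactant end of the path. Of every 100 steps computed alike whose labelled atoms bear over 0.10 e less charge, signs aside, at the transition state, acetonitrile in the conductor-like model lowers the barrier in 30, leaves it about the same in 35 and raises it in 35: this step is one of the 35 with about the same barrier; in SMD acetonitrile lowers this step's barrier.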